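How much energy does it take to pull acetic acid out of this ring? Here is the step as drawn: `[C:4](C)([O:8][C@@:9]1(Cn2ncnc2)[C@H:3](CCCC)CC[C@H]1Cc1ccc(Cl)cc1)=[O:2]>>c1ncnn1C[C:9]1=[C:3](CC[C@H]1Cc1ccc(Cl)cc1)CCCC.C[C:4](=[O:8])[OH:2]`. The reaction is a loss of acetic acid from an acetate.

Now read the labels with me. What has to change? One bond forms: O2-H3, between the carbonyl oxygen of the acetate and the hydrogen on C3. Two bonds break: C9-O8, which ties the acetate to the ring, and C3-H3. What about the rest? C3 and C9 are neighbours in the ring, and C3-C9 becomes double. Inside the acetate, C4-O2 falls to a single bond and O8-C4 becomes double.

Which groups stand on the reacting atoms? C3 carries a butyl chain, and C9 carries a methylene group bonded to a triazole ring. The other ring neighbour of C9 bears a chlorobenzyl group.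

Now you can put your questions to the transition state. Where does the hydrogen stand between C3 and O2? How far has C9-O8 stretched? What has become of the two carbon-oxygen bonds of the acetate?

For the two bonds that break, the computation returns C3-H3 of length 1.09 Å at the start of the path and a C9-O8 distance of 1.46 Å at the path's start. The saddle point has O2-H3 of length 1.46 Å and C9-O8 at 2.18 Å and C3-H3 at 1.23 Å. Acetic acid, on the other side, shows an O2-H3 separation of 0.98 Å at the end of the path.

Distances are one view; what about the bonds themselves? Here the bond orders are of Wiberg's kind, from GFN2-xTB. For the hydrogen, the optimised structure shows a bond order of 0.53 for C3-H3 in the transition state and a bond order of 0.25 for O2-H3. The link to the ring shows a bond order of 0.21 for C9-O8. In the acetate you read a bond order of 1.44 for C4-O2 and a bond order of 1.47 for O8-C4. Between the two ring carbons stands a bond order of 1.32 for C3-C9.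

Now to the energies. The energies and geometries were produced by OrbMol v2 (a neural network potential). The potential approximates ωB97M-V with def2-TZVPD. A small network taught on like steps at the potential's target DFT level adjusted the electronic energies and left the geometries unchanged. For the energies, the zero is the starting minimum, in gas-phase electronic energy.

So what does the step cost? The calculation returns a barrier of 41.0 kcal/mol. And how do the two sides compare? Here you have a 2.5 kcal/mol reaction energy from start to end of the path, the products staying together as one complex. A single initial conformer lies behind the barrier. Zero-point energy is not part of the electronic energies, while a hydrogen moves in this step.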